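The bonds to be made and broken in `c1ccc(CC[CH2:7][N+:1]#[C-:3])cc1>>c1ccc(CC[CH2:7][C:3]#[N:1])cc1` are two: C7-C3 forms and C7-N1 breaks. The structure on the left is `[C-]#[N+]CCCc1ccccc1`, and the structure on the right is `N#CCCCc1ccccc1`. As drawn, from left to right, this step is a rearrangement of an isocyanide to a nitrile.

The carbon at the centre of the change is C7, a methylene carbon bearing two hydrogens. On the left its four neighbours are these two hydrogens, the next methylene carbon of the chain and N1. On the right three of them remain as drawn, and C3 takes the place of N1. The chain is unbranched and holds three methylene groups in a row, C7 among them. Two of these methylene groups separate C7 from a phenyl ring. That ring has six carbons and carries the chain as its one substituent. C7 itself bears neither a ring nor a branch, and the carbon next to it bears only two hydrogens beside its two chain neighbours.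

At the other end of the chain stands the pair of atoms that gives the step its class. In the reactant, N1 stands between C7 and C3 and carries a formal positive charge. C3 is the terminal atom there, has N1 as its one neighbour and carries a formal negative charge. In the product, C3 stands between C7 and N1, N1 is the terminal atom, and the structure is drawn with formal charges on neither atom. N1 and C3 are joined by a triple bond on both sides of the arrow, and that triple bond stands on neither list of bonds that change. Beyond each other and C7, neither N1 nor C3 bears any group. The phenyl ring, the two further methylene groups and the hydrogens on C7 are drawn alike on both sides. The whole change as drawn lies at C7, which passes from N1 to C3 in the same step.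

A bond's progress is the share made of its change in Wiberg bond order from end to end of the path; the energies, electronic, in the gas phase, at B3LYP-D3(BJ)/def2-SVP, count from the minimum at the reactant end of the path. The barrier comes to 43.3 kcal/mol, the reaction energy to -20.0 kcal/mol. At the saddle point C7-C3 measures 1.82 Å (bond order 0.54) and C7-N1 measures 1.89 Å (bond order 0.43). The 195 steps of its class, computed alike, have a median of 61% for how far the two forming and breaking bonds have come at the saddle point, and eight of ten lie between 53% and 62%; here it is 54% on the mean: this step lies at the lower edge of that span. Three classes computed alike, in the order of their median reaction energies, each with that median and with the median of how far the bonds have come at its saddle points: 78 steps of the kind a Diels-Alder reaction with an alkyne as the dienophile: -54.9 kcal/mol, 29%; this step's own class, 195 steps: -19.3 kcal/mol, 61%; 509 steps of the kind a Cope rearrangement: -2.0 kcal/mol, 49%.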